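The forecaster pictured a vinyl group that would walk from one carbon of an allene to the next. The starting molecule is `C=[C:6]=[C:1]([CH:7]=C)[NH2:3]`. In it C1 carries the amino nitrogen N3 and the vinyl carbon C7, and C1 is joined by a double bond to the central allene carbon C6. The product is `C=[C:6]([C-:1]=[NH2+:3])[CH:7]=C`. There C7 is attached to C6, and C1 keeps only C6 and N3 as neighbours.

What has to happen to the bonds? C1-C7 breaks and C7-C6 forms. As drawn, C1-C6 drops to a single bond and C1-N3 rises to a double bond. C7, C1 and C6 are the three atoms of the ring at the saddle point, and N3 stands outside that ring.

How high would the climb be? The forecaster reasoned that the product is an aminocarbene drawn with separated charges. It reasoned that the lone pair on N3 would feed the empty orbital at C1, and that this donation should make the product reachable at all. The forecaster judged the exchange of an allene for a carbene to be strongly uphill all the same. It thought that the reverse shift would cost only a small barrier, so the forward barrier should be roughly the uphill energy plus an increment.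

Where would the saddle point lie? The forecaster argued that so uphill a step should have a transition state that looks like the product. It expected C7 to bridge the C1-C6 edge unevenly, and it expected C7 to lean toward C6. The forecaster concluded that the new bond should be close to made, while the old bond should be strongly stretched. A late transition state was the guess.

Now to the geometry of the optimised saddle point, starting with the new bond. The bridging carbon is found with a C7-C6 distance of 1.67 Å at the transition state, and in the product minimum the same contact settles at a C7-C6 distance of 1.47 Å at the product end of the path. The blind forecast of 1.80 Å for C7-C6 at the transition state was 0.13 Å too long, which counts as a hit.

What of the bond that C7 is leaving? It starts from a C1-C7 distance of 1.48 Å at the reactant end of the path, and the saddle point has a C1-C7 distance of 1.65 Å at the transition state. On this length, the forecast of 2.05 Å for C1-C7 was 0.40 Å too long.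

The energy is the next question, and it needs a convention: what follows is electronic energy at B3LYP-D3(BJ)/def2-SVP in the gas phase wherever nothing else is named, with each barrier counted from the minimum at the reactant end of the path. The shift of C7 across the ring costs a 50.8 kcal/mol barrier in electronic energy above the minimum at the reactant end of the path at B3LYP-D3(BJ)/def2-SVP in the gas phase. The blind forecast of 50.0 kcal/mol for the barrier in electronic energy above the minimum at the reactant end of the path at B3LYP-D3(BJ)/def2-SVP in the gas phase was 0.8 kcal/mol too low, which counts as a hit.

How far have the bonds come at the top of the path? A word on terms: by bond order is meant the Wiberg bond order in the IAO basis, by charge the IAO charge. For the new bond, C7-C6 has covered 57% of the way to its product bond order at the transition state. For the old one, C1-C7 has covered 35% of the way to its product bond order. On average the two forming and breaking bonds stand at 46% of their change in bond order. As to the place of the saddle point on the path, the blind forecast that the transition state would be late does not hold: the saddle point is central.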